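Take the step as drawn: `C=CCOC(=O)[CH:9]=[CH2:2].C[C:1](=[O:8])[O:7][OH:4]>>C=CCOC(=O)[C@H:9]1[CH2:2][O:4]1.C[C:1]([OH:8])=[O:7]`. As drawn, from left to right, this step is an epoxidation of an alkene by a peracid (the Prilezhaev reaction). Which bonds do you have to make, and which do you have to break? You make C9-O4, C2-O4 and H4-O8, and you break O4-O7 and O4-H4. What are you holding on the left? One molecule is the allyl ester of acrylic acid, and C9 and C2 are the alkene carbons of its acrylic part. The other is peracetic acid: C1 carries a methyl group and the carbonyl oxygen O8, O7 links C1 to O4, and O4 bears H4. What stands on the right? The first product is still an allyl ester, now with a three-membered ring of two carbons and one oxygen on its carbonyl carbon. The second product is acetic acid. In the ring, C9-C2 drops to a single bond. In the acid, C1-O8 drops to a single bond and O7-C1 rises to a double bond, with the former H4 now on O8. What sits at the reacting carbons? C9 bears one hydrogen and the ester carbonyl carbon, and the product is drawn with a defined configuration there. C2 is a methylene end with two hydrogens. All energies are electronic energies in the gas phase; by reaction energy is meant the difference between the separate, relaxed molecules of the two sides; one set of geometries, optimised at B3LYP-D3(BJ)/def2-SVP, serves both levels. From M06-2X/def2-TZVP to ωB97M-V/def2-TZVP this step's reaction energy goes from -49.6 kcal/mol to -45.9 kcal/mol; the shift is +3.7 kcal/mol. Within the class, over 503 counted steps, the shift has a median of +3.1 kcal/mol, eight of ten from +2.5 kcal/mol to +3.8 kcal/mol; this step, one of those counted, lies inside that span. Given a further step of the class, add 3.1 kcal/mol to its reaction energy at M06-2X/def2-TZVP to estimate the one at ωB97M-V/def2-TZVP, give or take 0.7 kcal/mol, as far as that span reaches from the median; the margin tells how well the one level can stand in for the other in this class, not how accurate either is. Applied to this step, the rule turns -49.6 kcal/mol into -46.5 kcal/mol (plus 3.1 kcal/mol); the calculation at ωB97M-V/def2-TZVP has -45.9 kcal/mol; the difference, 0.6 kcal/mol, is inside the margin.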